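Let us take the forecaster's first look, with this drawing on the board: `C(c1cc2C(=O)C(N(Cc3c(noc3C)C)[c:9]2[cH:3][cH:8]1)=O)#N.[CH3:4]>>C1(C(=O)C2=CC(=[CH:8][C@H:3]([C:9]2N1Cc1c(C)noc1C)[CH3:4])C#N)=O`. The forecaster thought at once of a radical addition at C3, at the cost of the ring's aromatic character. As drawn, the step is an addition of a small carbon radical to a carbon of a six-membered aromatic ring.

We read the drawing together. The six-membered ring of the substrate carries the cyano group and is fused to a five-membered ring that holds a nitrogen and two carbonyl carbons. C9 bears that nitrogen, and C3 bears a hydrogen and stands between C9 and C8. In the product C3 carries the methyl carbon C4, and the bond C3-C4 forms.

Now we follow the forecaster's thinking toward a height. The forecaster reasoned from methyl adding to plain benzene. It argued that the strong new bond would largely offset what the ring gives up. The forecaster thought that several features here should bring the barrier down somewhat. It reasoned that the nitrogen on C9 should stabilise the spin at that centre through its lone pair. The forecaster expected the cyano group and the acyl carbonyl to withdraw electron density, and it thought that a mildly nucleophilic methyl radical should gain a small polar benefit. It judged that these groups would stand on nodal carbons of the spin distribution, and that their help would be mostly inductive and polar. The forecaster concluded that the barrier should lie a little below the one for benzene. It also reasoned that an exothermic step with a low barrier should have an early transition state, with the forming C3-C4 bond long.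

We turn to the calculation. For everything that comes next, the zero is the separated molecules, with gas-phase electronic energy. OrbMol v2 (a neural network potential) produced both geometries and energies.

How high is the climb? The computation finds a 7.0 kcal/mol barrier, and the blind guess of 6.5 kcal/mol for the barrier proved 0.5 kcal/mol too low. Next on the board we write a -18.5 kcal/mol reaction energy, between the separate, relaxed molecules of both sides. The barrier belongs to one starting conformer.

What about the geometry? We begin inside the ring. The two ring bonds at the attacked carbon show C3-C9 measuring 1.38 Å at the reactant end of the path and C8-C3 at 1.39 Å at the reactant end of the path. Next come C3-C9 at 1.41 Å at the saddle point and C8-C3 at 1.41 Å at the saddle point. Then we write C3-C9 at 1.49 Å at the path's product end and C8-C3 at 1.50 Å at the end of the path.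

That leaves the new bond, which stands at C3-C4 at 1.55 Å in the path's last minimum. Against that we set C3-C4 at 2.21 Å at the saddle point, and the forecast of 2.28 Å for C3-C4 ended up 0.07 Å too long. The potential mimics ωB97M-V with def2-TZVPD. To match DFT on similar steps, the energy of the separated reactants was raised by four tenths of a kcal/mol.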